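Read as drawn, `[H]/N=[C-:3]/[NH+:1]=[CH2:7]` carries a formal negative charge on C3 and a formal positive charge on N1. C3 stands between an imine nitrogen bearing one hydrogen and N1; N1 bears one hydrogen and is doubly bonded to the terminal methylene carbon C7. The other molecule, `C[CH3:8]`, is ethane: C8 holds a methyl group and hydrogens, among them H8, and nothing else. The product `[H]/N=[CH:3]/[NH:1][CH2:7][CH2:8]C` is an open chain in which C7 is joined to C8 and the former H8 sits on C3.

The drawn structures therefore require that C7-C8 forms, that C3-H8 forms and that C8-H8 breaks, all in the same step; C7-N1 drops to a single bond. An unactivated carbon-hydrogen bond of an alkane is thus inserted across the two ends of the charged three-atom unit C3, N1, C7.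

The saddle point and the minima on both sides were optimised at B3LYP-D3(BJ)/def2-SVP; the remaining levels are single points on those structures. Two questions are open. How high is the barrier at the level of the geometries? What do the other two levels return for this same step?

As to conventions, energies are given in electronic energy at B3LYP-D3(BJ)/def2-SVP in the gas phase, unless something else is named, and a barrier is counted from the separated molecules. For the insertion the calculation yields a 19.5 kcal/mol barrier in electronic energy above the separated molecules at B3LYP-D3(BJ)/def2-SVP in the gas phase. Evaluated with the same basis set, the step has a 24.2 kcal/mol barrier in electronic energy above the separated molecules at B3LYP/def2-SVP//B3LYP-D3(BJ)/def2-SVP in the gas phase. The third treatment assigns it a 23.8 kcal/mol barrier in electronic energy above the separated molecules at M06-2X/def2-TZVP//B3LYP-D3(BJ)/def2-SVP in the gas phase.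

The differences are taken in the same order of levels. Set against B3LYP-D3(BJ)/def2-SVP, B3LYP/def2-SVP//B3LYP-D3(BJ)/def2-SVP raises the barrier, counted from the separated molecules, by 4.8 kcal/mol, both in electronic energy in the gas phase. Set against B3LYP-D3(BJ)/def2-SVP, M06-2X/def2-TZVP//B3LYP-D3(BJ)/def2-SVP raises the barrier, counted from the separated molecules, by 4.3 kcal/mol, both in electronic energy in the gas phase.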